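`Br[C:7]([CH:1]=[CH2:5])=[CH2:6].COC(=O)[C:8](Br)=[CH2:9]`

Two new bonds have to be made here, each from one of the diene ends C5 and C6 of `Br[C:7]([CH:1]=[CH2:5])=[CH2:6]` to one of the alkene carbons C8 and C9 of `COC(=O)[C:8](Br)=[CH2:9]`. In the same step C1-C7 rises to a double bond, while C5-C1, C7-C6 and C8-C9 each drop to a single bond. C8 carries a bromine and the ester group, C9 two hydrogens; C7 carries the bromine of the diene, and C5 and C6 are methylene ends.

Two pairings are open. In the meta pairing C5-C9 and C6-C8 form, as in `Br[C:7]([CH:1]=[CH2:5])=[CH2:6].COC(=O)[C:8](Br)=[CH2:9]>>COC(=O)[C@:8]1(Br)[CH2:6][C:7](Br)=[CH:1][CH2:5][CH2:9]1`. In the para pairing C5-C8 and C6-C9 form, as in `Br[C:7]([CH:1]=[CH2:5])=[CH2:6].COC(=O)[C:8](Br)=[CH2:9]>>COC(=O)[C@@:8]1(Br)[CH2:5][CH:1]=[C:7](Br)[CH2:6][CH2:9]1`. Both close a ring of six atoms. In the meta product `COC(=O)[C@@:8]1(Br)[CH2:9][CH2:5][CH:1]=[C:7](Br)[CH2:6]1`, C6 is bonded to both C7 and C8, the two ring carbons with a bromine. In the para product `COC(=O)[C@@:8]1(Br)[CH2:5][CH:1]=[C:7](Br)[CH2:6][CH2:9]1`, C7 and C8 stand opposite each other across the ring, with C5 and C1 on one side and C6 and C9 on the other. Each pairing can go by two names, exo or endo, and this gives four paths: exo meta, exo para, endo meta and endo para. The endo products `COC(=O)[C@:8]1(Br)[CH2:9][CH2:5][CH:1]=[C:7](Br)[CH2:6]1` and `COC(=O)[C@:8]1(Br)[CH2:5][CH:1]=[C:7](Br)[CH2:6][CH2:9]1` are drawn as mirror images of their exo counterparts, but the configuration shown at C8 is arbitrary, as each path gives both enantiomers. In each transition state the reacting atoms form a ring of six atoms, and the diene is s-cis.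

What barrier does each path have? Can a single path be named ahead of the others? Which new bond has come further at each transition state?

By bond order is meant the Wiberg bond order in the IAO basis, by charge the IAO charge, at B3LYP-D3(BJ)/def2-SVP. With that measure in hand, each path can be followed to its transition state. For the energies that come next, the level is ωB97M-V/def2-TZVP//B3LYP-D3(BJ)/def2-SVP in the gas phase and the energies are given in electronic energy, unless something else is named; a barrier is counted from the separated molecules.

The exo meta path forms C5-C9 and C6-C8. The two forming bonds have made 35% of their change in bond order on average at the transition state of the exo meta path. This path has a 17.9 kcal/mol barrier in electronic energy above the separated molecules at ωB97M-V/def2-TZVP//B3LYP-D3(BJ)/def2-SVP in the gas phase on the exo meta path.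

The exo para path forms C5-C8 and C6-C9. The two forming bonds have made 34% of their change in bond order on average at the transition state of the exo para path. This path has a 17.0 kcal/mol barrier in electronic energy above the separated molecules at ωB97M-V/def2-TZVP//B3LYP-D3(BJ)/def2-SVP in the gas phase on the exo para path.

The endo meta path forms C5-C9 and C6-C8 as well. The two forming bonds have made 35% of their change in bond order on average at the transition state of the endo meta path. This path has a 16.7 kcal/mol barrier in electronic energy above the separated molecules at ωB97M-V/def2-TZVP//B3LYP-D3(BJ)/def2-SVP in the gas phase on the endo meta path.

The endo para path, finally, forms C5-C8 and C6-C9. The two forming bonds have made 34% of their change in bond order on average at the transition state of the endo para path. This path has a 16.3 kcal/mol barrier in electronic energy above the separated molecules at ωB97M-V/def2-TZVP//B3LYP-D3(BJ)/def2-SVP in the gas phase on the endo para path.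

Now the paths side by side. In the calculation, the barrier in electronic energy above the separated molecules at ωB97M-V/def2-TZVP//B3LYP-D3(BJ)/def2-SVP in the gas phase of the endo para path and that of the endo meta path lie 0.4 kcal/mol apart, which counts as about the same. The endo para path and the endo meta path lie too close to name a winner. The computed spread is a range of 1.6 kcal/mol between the lowest and the highest value of the barrier in electronic energy above the separated molecules at ωB97M-V/def2-TZVP//B3LYP-D3(BJ)/def2-SVP in the gas phase in the series. Within the meta pairing, the barrier in electronic energy above the separated molecules at ωB97M-V/def2-TZVP//B3LYP-D3(BJ)/def2-SVP in the gas phase on the exo meta path, 17.9 kcal/mol, is higher than that on the endo meta path, 16.7 kcal/mol. Within the para pairing, the barrier in electronic energy above the separated molecules at ωB97M-V/def2-TZVP//B3LYP-D3(BJ)/def2-SVP in the gas phase on the exo para path, 17.0 kcal/mol, and that on the endo para path, 16.3 kcal/mol, are about the same. Across the two pairings, the barrier in electronic energy above the separated molecules at ωB97M-V/def2-TZVP//B3LYP-D3(BJ)/def2-SVP in the gas phase on the endo meta path, 16.7 kcal/mol, and that on the exo para path, 17.0 kcal/mol, are about the same.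

How much energy lies between the starting molecules and the products? In rising order of the reaction energy in electronic energy between the separate, relaxed molecules of the two sides at ωB97M-V/def2-TZVP//B3LYP-D3(BJ)/def2-SVP in the gas phase: the endo para path, -51.7 kcal/mol, and the endo meta path, -51.5 kcal/mol, and the exo meta path, -51.5 kcal/mol, and the exo para path, -51.1 kcal/mol, about the same. The gap between the endo para and exo para products can only come from the conformers computed.

Which new bond has come further in the transition states? For the meta pairing, C5-C9 is further along than C6-C8 at the transition state of the exo meta path, and at the transition state of the endo meta path, C5-C9 is further along than C6-C8. For the para pairing, C6-C9 is further along than C5-C8 at the transition state of the exo para path, and at the transition state of the endo para path, C6-C9 is further along than C5-C8. How evenly do the two new bonds grow on each path? In rising order of the synchronicity at the transition state: the endo para path, 0.57, and the exo para path, 0.60, about the same; the endo meta path, 0.70, and the exo meta path, 0.71, about the same.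

What charge does the carbon with the ester group carry on each path? The exo paths show a charge of -0.12 e on C8 at the transition state of the exo meta path and a charge of -0.13 e on C8 at the transition state of the exo para path. The endo paths show a charge of -0.12 e on C8 at the transition state of the endo meta path and a charge of -0.14 e on C8 at the transition state of the endo para path.

Where do the four structures stand on the way from the separated molecules to the ring? The transition state is early in all four paths.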